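Let's begin with what the forecaster could see: the structures, the bonds that change, the level and the medium. It could see no number from the calculation. Here is the reaction it had in front of it: `[H]/N=[CH:3]\[O:4]/[C:9](N)=[CH:8]\[CH2:7][CH3:1]>>[H]/N=[CH:3]\[CH3:1].N[C:9](=[O:4])[CH:8]=[CH2:7]`.

Read the left side with me. C1 is a methyl carbon bonded to C7, C3 carries the nitrogen and is bonded to O4, and C9 carries the amino group and O4. What has to change? C1-C3 forms, while C1-C7 and C3-O4 break. C8-C7 rises to a double bond, C9-C8 drops to a single bond, and C9-O4 rises to a double bond. Follow the atoms C1, C7, C8, C9, O4 and C3 and you come back to C1, so the reacting atoms form a ring of six.

What did the forecaster make of this? The forecaster reasoned that a saturated carbon must bridge two centres through poorly directed sigma orbitals. It thought the methyl group had no lone pair and no pi system to support that bridged geometry. The forecaster judged that the amino group on C9 should lower the cost somewhat, but it concluded that the shift would remain demanding.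

And the geometry? The forecaster reasoned that the methyl group is symmetric and that both of its partners are carbon. It expected C1 to stand nearly equidistant from C3 and C7, with both partial bonds stretched. The forecaster assumed that C1-C3 would be marginally longer than C1-C7. The forecaster concluded that the transition state would be central.

Now you can turn to the calculation, beginning with the bond that breaks at the methyl carbon. The optimised structures have a C1-C7 distance of 1.54 Å at the reactant end of the path and a C1-C7 distance of 2.15 Å at the transition state. The forecast of 2.10 Å for C1-C7 was 0.05 Å too short, which counts as a hit.

Next, look at the new bond. Along the path you find a C1-C3 distance of 1.50 Å at the product end of the path and a C1-C3 distance of 2.20 Å at the transition state. The forecast of 2.20 Å for C1-C3 was exactly right, which counts as a hit.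

The other bond that breaks, C3-O4, shows a C3-O4 distance of 1.37 Å at the reactant end of the path and a C3-O4 distance of 1.94 Å at the transition state.

How far has each bond come? Bond orders are Wiberg bond orders in the IAO basis and charges are IAO charges, at B3LYP-D3(BJ)/def2-SVP. The three bonds that form or break stand at a bond order of 0.41 for C1-C3 at the transition state, a bond order of 0.44 for C1-C7 and a bond order of 0.36 for C3-O4. Around the rest of the ring, you read a bond order of 1.44 for C8-C7, a bond order of 1.25 for C9-C8 and a bond order of 1.35 for C9-O4. The migrating carbon carries a charge of -0.38 e on C1 at the reactant end of the path and a charge of -0.50 e on C1 at the transition state. O4 carries a charge of -0.34 e on O4 at the reactant end of the path and a charge of -0.48 e on O4 at the transition state.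

Now put the bonds on a common scale. C1-C3 has made 39% of its change in bond order. C1-C7 has made 57% of its change in bond order. C3-O4 has made 64% of its change in bond order. At the transition state, C3-O4 is further along than C1-C3. On average the three forming and breaking bonds stand at 54% of their change in bond order at the transition state. The blind forecast that the transition state would be central holds: the transition state is central. The path has a single stage.

That leaves the energy, so how high is the barrier? The level is ωB97M-V/def2-TZVP//B3LYP-D3(BJ)/def2-SVP in the gas phase and the energies are given in electronic energy, unless something else is named; a barrier is counted from the minimum at the reactant end of the path. Between the ends of the path, the calculation has a reaction energy in electronic energy between the minima at the two ends of the path at ωB97M-V/def2-TZVP//B3LYP-D3(BJ)/def2-SVP in the gas phase that comes to -5.7 kcal/mol. With the saddle point and the minima on both sides kept as optimised at B3LYP-D3(BJ)/def2-SVP, the barrier in electronic energy above the minimum at the reactant end of the path in the gas phase comes to 90.6 kcal/mol at B3LYP-D3(BJ)/def2-SVP, 97.4 kcal/mol at M06-2X/def2-TZVP and 97.0 kcal/mol at ωB97M-V/def2-TZVP. The blind forecast of 50.0 kcal/mol for the barrier in electronic energy above the minimum at the reactant end of the path at ωB97M-V/def2-TZVP//B3LYP-D3(BJ)/def2-SVP in the gas phase was 47.0 kcal/mol too low.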